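`CO[C:6](=O)[C@:4]1(C)[CH:9]=[CH:3][CH:5]=[C:8]1OC(C)=O`

Note to self, for rereading later: read the drawing first. C4 is the quaternary ring carbon. It carries a methyl group and the ester group, attached through the ester carbon C6. Its ring neighbour C8 carries the acetoxy group and is drawn with a double bond to C5. C9, C3 and C5 carry one hydrogen each, and the ring has five carbons. The step as drawn: `CO[C:6](=O)[C@:4]1(C)[CH:9]=[CH:3][CH:5]=[C:8]1OC(C)=O>>CO[C:6](=O)[C@:8]1(OC(C)=O)[C:4](C)=[CH:9][CH:3]=[CH:5]1`.

As drawn, from left to right, this step is a [1,5]-sigmatropic shift of an acyl group around a cyclopentadiene ring.

So C6-C4 breaks and C6-C8 forms, which puts the ester group on the carbon that already bears the acetoxy group, while the methyl group stays on C4. The ring bonds shift with it in the drawing: C4-C9 rises to a double bond and C3-C5 rises to a double bond, while C5-C8 drops to a single bond and C3-C9 drops to a single bond.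

From the structures one would expect C6 to stay bonded to both C4 and C8 in one transition state. The forecaster reasoned that breaking C6-C4 and forming C6-C8 would happen in a single passage. Neither bond change should lead clearly, and the path should have one stage. The forecaster reasoned that a carbonyl carbon would migrate more readily than a methyl group. It reasoned that the acetoxy group on C8 would assist bond formation and trim the barrier a little. The forecaster judged that the lost conjugation of the acetoxy group with the diene would leave the step close to thermoneutral, so the transition state should sit near the middle of the path.

Now for the calculation. The setting, unless another is named: electronic energy, B3LYP-D3(BJ)/def2-SVP, the gas phase, with a barrier measured from the minimum at the reactant end of the path. The bond orders are of Wiberg's kind, in the IAO basis and the charges are IAO charges.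

Take C6 and its two ring partners, C4 and C8: once 23% of the stretch of the path in which the bonds change lies behind, the electronic energy at B3LYP-D3(BJ)/def2-SVP in the gas phase has come to 16.6 kcal/mol above the minimum at the reactant end of the path; C6-C8 measures 2.12 Å (bond order 0.11), C6-C4 measures 1.68 Å (0.78).

Where does the transition state lie? The transition state lies at 52% of the stretch of the path in which the bonds change.

How high is that saddle point? The climb comes out as a barrier of 32.0 kcal/mol at ωB97M-V/def2-TZVP//B3LYP-D3(BJ)/def2-SVP in the gas phase, in electronic energy, above the minimum at the reactant end of the path. Along the path itself the calculation gives a barrier of 29.8 kcal/mol at B3LYP-D3(BJ)/def2-SVP in the gas phase, in electronic energy, above the minimum at the reactant end of the path. The blind forecast of 27.0 kcal/mol for the barrier in electronic energy above the minimum at the reactant end of the path at B3LYP-D3(BJ)/def2-SVP in the gas phase lies 2.8 kcal/mol under the calculated value.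

How far have the bonds moved at that saddle point? The blind forecast that the transition state would be central holds: at the transition state the two forming and breaking bonds stand, on average, at 52% of their change in bond order; under 40% counts as early and over 60% as late, so it is central; the per cent of the stretch measures something else, the place on the way.

Bond by bond, C6-C8 is half changed at 54% of the stretch of the path in which the bonds change, and C6-C4 is half changed at 49% of that stretch.

Do C6-C8 and C6-C4 change together or one after the other? The blind forecast that the two bonds would change together along the path is left without a verdict here.

And the shape of the whole stretch? The forecast that the path would run in one stage holds: along the path the bonds change in one stage.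

Back to C6-C8 and C6-C4: once 76% of the stretch of the path in which the bonds change lies behind, the electronic energy at B3LYP-D3(BJ)/def2-SVP in the gas phase has come to 19.9 kcal/mol above the minimum at the reactant end of the path; C6-C8 measures 1.67 Å (bond order 0.76), C6-C4 measures 2.12 Å (0.13).

From the point at 76% of that stretch the energy has 19.2 kcal/mol yet to fall to the minimum at the product end of the path. The step has a reaction energy of 0.7 kcal/mol at B3LYP-D3(BJ)/def2-SVP in the gas phase, in electronic energy, between the minima at the two ends of the path.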